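Fluoro and trimethylsilyl: I take these two members first, `O=C1C=C(F)[C@@H]1F` and `C[Si](C)(C)C1=CC(=O)[C@@H]1F`. Each is drawn as a ring of four carbon atoms. I write the whole change once, on the 4-pyridyl member: `O=[C:3]1[CH:1]=[C:2](c2ccncc2)[C@@H:4]1F>>O=[C:3]=[CH:1]/[C:2](c1ccncc1)=[CH:4]\F`. The labels mean the same thing in all ten members. C3 carries the carbonyl oxygen. C4 carries the fluorine. C1 carries a hydrogen. C2 carries the group that varies.

Now the bonds. C3-C4 breaks. That one break opens the ring, and nothing new is joined. C1-C2 drops to a single bond. C2-C4 rises to a double bond. C3-C1 rises to a double bond. In the product C3 stands between oxygen and C1, doubly bonded to each. So every member goes from a ring to an open chain.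

What differs? One thing: the group on C2. I locate it. C2 is one end of the ring double bond as drawn. C2 is bonded to C4, one end of the breaking bond, and it has no bond to C3.

I sort the ten by the atom that joins the group to C2. A carbonyl carbon does that in five: formyl, acetyl, trifluoroacetyl, methoxycarbonyl, ethoxycarbonyl. A carbon of a six-membered ring does it in two: 4-pyridyl and 4-methoxyphenyl. A halogen stands directly on C2 in two: fluoro and bromo. Silicon does it in one: trimethylsilyl. I commit to those four groups.

Two questions follow. How high is the climb to open this ring? What else changes from member to member along with that height?

I need energies now. Unless something else is named, an energy here is an electronic energy at ωB97M-V/def2-TZVP on geometries from B3LYP-D3(BJ)/def2-SVP in the gas phase, and a barrier is counted from the reactant at its lowest located minimum.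

I return to fluoro and trimethylsilyl. The lowest barrier in electronic energy above the reactant at its lowest located minimum at ωB97M-V/def2-TZVP//B3LYP-D3(BJ)/def2-SVP in the gas phase in the series is 33.5 kcal/mol, for the fluoro member. The highest barrier in electronic energy above the reactant at its lowest located minimum at ωB97M-V/def2-TZVP//B3LYP-D3(BJ)/def2-SVP in the gas phase in the series is 38.9 kcal/mol, for the trimethylsilyl member. The span is a range of 5.4 kcal/mol between the lowest and the highest value of the barrier in electronic energy above the reactant at its lowest located minimum at ωB97M-V/def2-TZVP//B3LYP-D3(BJ)/def2-SVP in the gas phase in the series.

The other eight I take in pairs. I set a halogen group beside a carbonyl group: the barrier in electronic energy above the reactant at its lowest located minimum at ωB97M-V/def2-TZVP//B3LYP-D3(BJ)/def2-SVP in the gas phase for the bromo member, 35.0 kcal/mol, and that for the formyl member, 35.9 kcal/mol, are about the same. Next I stay within the carbonyl groups: the barrier in electronic energy above the reactant at its lowest located minimum at ωB97M-V/def2-TZVP//B3LYP-D3(BJ)/def2-SVP in the gas phase for the trifluoroacetyl member, 35.6 kcal/mol, and that for the methoxycarbonyl member, 36.0 kcal/mol, are about the same. Then a six-membered ring group meets a carbonyl group: the barrier in electronic energy above the reactant at its lowest located minimum at ωB97M-V/def2-TZVP//B3LYP-D3(BJ)/def2-SVP in the gas phase for the 4-pyridyl member, 36.9 kcal/mol, and that for the acetyl member, 36.3 kcal/mol, are about the same. The fourth pair is of the same two kinds: the barrier in electronic energy above the reactant at its lowest located minimum at ωB97M-V/def2-TZVP//B3LYP-D3(BJ)/def2-SVP in the gas phase for the 4-methoxyphenyl member, 37.3 kcal/mol, is higher than that for the ethoxycarbonyl member, 36.1 kcal/mol.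

The next quantity is the energy of the whole change, from ring to chain. I sample four members. The calculation gives a reaction energy of -12.6 kcal/mol in electronic energy between the separate, relaxed molecules of the two sides at ωB97M-V/def2-TZVP//B3LYP-D3(BJ)/def2-SVP in the gas phase for the formyl member. Beside it I put a reaction energy of 1.6 kcal/mol in electronic energy between the separate, relaxed molecules of the two sides at ωB97M-V/def2-TZVP//B3LYP-D3(BJ)/def2-SVP in the gas phase for the 4-methoxyphenyl member. Then comes a reaction energy of -0.4 kcal/mol in electronic energy between the separate, relaxed molecules of the two sides at ωB97M-V/def2-TZVP//B3LYP-D3(BJ)/def2-SVP in the gas phase for the fluoro member. Then comes a reaction energy of -4.3 kcal/mol in electronic energy between the separate, relaxed molecules of the two sides at ωB97M-V/def2-TZVP//B3LYP-D3(BJ)/def2-SVP in the gas phase for the trimethylsilyl member.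

Does the reaction energy go along with the barrier here?

Among the ten members, in twelve of the twenty-four pairs that differ in both, the lower barrier in electronic energy above the reactant at its lowest located minimum at ωB97M-V/def2-TZVP//B3LYP-D3(BJ)/def2-SVP in the gas phase goes with the lower reaction energy between the separate, relaxed molecules of the two sides, in the other twelve with the higher: the two do not go one way together; in two further pairs the barrier differs though the reaction energy does not.

Back to the ring. I want to look inside the saddle point. By bond order is meant the Wiberg bond order in the IAO basis, at B3LYP-D3(BJ)/def2-SVP.

How far has C3-C4 come at the saddle point? I begin with my two starting members. C3-C4 has covered 59% of the way to its product bond order at the transition state of the fluoro member, and C3-C4 has covered 58% of the way to its product bond order at the transition state of the trimethylsilyl member. I add one carbonyl group and the second halogen. C3-C4 has covered 56% of the way to its product bond order at the transition state of the trifluoroacetyl member, and C3-C4 has covered 60% of the way to its product bond order at the transition state of the bromo member.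

Where does the saddle point stand on the path from ring to chain? The transition state is central in all ten members.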